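Student: How close can somebody come to the barrier and the geometry of this transfer who has only the drawn structures to go on?

Let us begin with what the forecaster could see, and what it could see nothing of. It saw the whole reaction, `N[CH2:8][CH:7](O)[OH:4].[H]/[N:9]=[CH:5]\C>>O[CH:7]=[O:4].C[CH:5]([NH2:9])[CH2:8]N`, the list of bonds that change, the method and the medium. It saw no energy, no length and no bond order. To fix the names, partner A is `N[CH2:8][CH:7](O)[OH:4]`, which bears H4, O4, C7 and C8, and partner B is `[H]/[N:9]=[CH:5]\C`, which bears C5 and N9. Read from the drawing, C8-C5 forms and N9-H4 forms, while C7-C8 breaks and O4-H4 breaks. The six reacting atoms H4, O4, C7, C8, C5 and N9 close a ring at the transition state, and what leaves that ring is `O=CO` beside `CC(N)CN`.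

Now the reasoning. The forecaster pictured a cyclic group transfer in which a saturated carbon migrates where a hydrogen usually would. It reasoned that carbon would bridge two centres poorly because its valence is directional. The old bond from the migrating carbon should therefore stretch a good way before the new one could develop, and the forecaster concluded that this would cost a great deal of energy. The forecaster judged the gain from the new carbonyl group and the lost imine double bond to be limited, so it expected a step near thermoneutral or mildly releasing energy. From that balance it expected a central transition state. The hydrogen was thought to sit roughly midway between oxygen and nitrogen, so its new bond to nitrogen should still be stretched.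

Then comes the calculated geometry, taken one bond after the other. In the optimised saddle point we find C7-C8 measuring 2.13 Å at the transition state, against C7-C8 measuring 1.53 Å at the reactant end of the path. On this carbon-carbon distance, the blind forecast of 2.10 Å for C7-C8 at the transition state was 0.03 Å too short, which counts as a hit. The travelling hydrogen is next: the structure has N9-H4 measuring 1.08 Å and O4-H4 measuring 1.51 Å. The forecast of 1.25 Å for N9-H4 was 0.17 Å too long. The remaining contact of the ring is C8-C5 measuring 2.48 Å.

How far has each bond come? A word on terms is needed here: by bond order is meant the Wiberg bond order in the IAO basis, by charge the IAO charge, at B3LYP-D3(BJ)/def2-SVP. For the hydrogen transfer, O4-H4 has made 77% of its change in bond order at the transition state, and N9-H4 has made 74% of its change in bond order. For the carbon transfer, C7-C8 has made 52% of its change in bond order, and C8-C5 has made 27% of its change in bond order. Over the whole ring, the four forming and breaking bonds have made 57% of their change in bond order on average. As to where the saddle point lies on the path, the blind forecast that the transition state would be central holds: the transition state is central.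

Last the energies, and with them a convention: barriers are counted from the complex of the two partners; unless something else is named they are given in electronic energy, in the gas phase, at ωB97M-V/def2-TZVP//B3LYP-D3(BJ)/def2-SVP. Between the two ends, the calculation gives a reaction energy in electronic energy between the minima at the two ends of the path at ωB97M-V/def2-TZVP//B3LYP-D3(BJ)/def2-SVP in the gas phase that comes to -10.9 kcal/mol. The climb to the saddle point comes out as a barrier in electronic energy above the complex of the two partners at ωB97M-V/def2-TZVP//B3LYP-D3(BJ)/def2-SVP in the gas phase that comes to 69.3 kcal/mol. Set against that value, the blind forecast of 44.0 kcal/mol for the barrier in electronic energy above the complex of the two partners at ωB97M-V/def2-TZVP//B3LYP-D3(BJ)/def2-SVP in the gas phase was 25.3 kcal/mol too low.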